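At the reactant end of the path stands `[H]/N=[CH:1]/[N+:9]([NH-:3])=[CH2:2]`, with every bond still as drawn. The central nitrogen N9 carries a formal positive charge and three partners: the methylene carbon C2, to which it is doubly bonded, the formally anionic nitrogen N3, which bears one hydrogen, and the imine carbon C1. The product is `[H]/N=[CH:1]/[NH:3][N:9]=[CH2:2]`. Reading one structure against the other, the whole formimidoyl group has moved from N9 to its neighbour N3. N3-C1 forms and C1-N9 breaks, while the link between N3 and N9 stays in place and both formal charges disappear. C1 is thus passed between two adjacent atoms, and at some stage of the transfer it has contact with both.

The drawn structures leave several things open. Where along the path does the transition state lie? How high is it? What do the two bonds to C1 look like at the top, and what do they look like once the transfer is over? Does the path pause anywhere between the two ends?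

Two conventions are needed to take these up. For the energies, barriers are counted from the minimum at the reactant end of the path; unless something else is named they are given in electronic energy, in the gas phase, at B3LYP-D3(BJ)/def2-SVP. For the bonds, by bond order is meant the Wiberg bond order in the IAO basis.

On the overall form of the profile, the path runs in one stage. The place to look next is the top of the profile, where C1 is held between N9 and N3, and the quantities of interest there are the two distances to C1 and their bond orders. In the calculation, 34% into the stretch of the path in which the bonds change, the electronic energy at B3LYP-D3(BJ)/def2-SVP in the gas phase stands at 39.8 kcal/mol above the minimum at the reactant end of the path; N3-C1 is 1.75 Å long (bond order 0.55), C1-N9 is 1.56 Å long (0.68). As to its location, the transition state comes at 34% of the stretch of the path in which the bonds change, and judged by how far the bond changes have come, the transition state is early. The climb to this point comes out as a barrier of 39.8 kcal/mol in electronic energy above the minimum at the reactant end of the path at B3LYP-D3(BJ)/def2-SVP in the gas phase. A single-point evaluation on the same geometries returns a barrier of 38.3 kcal/mol in electronic energy above the minimum at the reactant end of the path at ωB97M-V/def2-TZVP//B3LYP-D3(BJ)/def2-SVP in the gas phase.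

How far along does each of the two bonds reach the midpoint of its change? The computed bond orders show that N3-C1 is half changed at 37% of the stretch of the path in which the bonds change, and that C1-N9 is half changed at 44% of that stretch. What is established here is the position of each midpoint; nothing beyond these two figures is claimed about the relation of the two bonds.

Beyond the top, the remaining matter is the state of the molecule at the product end of the stretch. The things to inspect are whether C1 still keeps any contact with N9, what length the bond from N3 has settled at, and where the energy stands relative to the starting minimum. At the close of the transfer, 99% into the stretch of the path in which the bonds change, the electronic energy at B3LYP-D3(BJ)/def2-SVP in the gas phase stands at 14.1 kcal/mol below the minimum at the reactant end of the path; N3-C1 is 1.43 Å long (bond order 1.02), C1-N9 is 2.24 Å long (0.02).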